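`[CH:1]#[N+:7][NH-:6].CC(=O)c1ccc([C:5]#[C:2]C)cc1`

Put the two partners side by side and read what sits on each reacting atom. In the small partner, C1 carries one hydrogen and is triple-bonded to N7, which carries the formal plus charge. N7 is joined to N6, which carries one hydrogen and the formal minus charge. The two ends of that three-atom chain bear hydrogen and nothing else. In the alkyne, the triple bond runs between C2 and C5. C2 carries a methyl group. C5 carries a benzene ring, and para to C5 on that ring sits an acetyl group.

As drawn, the reaction runs `[CH:1]#[N+:7][NH-:6].CC(=O)c1ccc([C:5]#[C:2]C)cc1>>CC(=O)c1ccc(-[c:5]2[nH:6][n:7][cH:1][c:2]2C)cc1`. As drawn, from left to right, this step is a 1,3-dipolar cycloaddition of a nitrile imine to an alkyne.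

Read the labels across the arrow. Two bonds form, C1-C2 and N6-C5. C1 and N6 each keep their hydrogen, the methyl group stays on C2, the aryl ring stays on C5, and the acetyl group is drawn unchanged. The drawn product has a five-membered ring with two nitrogens side by side. Three atoms of the small partner and two atoms of the alkyne make up that ring. C2-C5, N7-N6 and C1-N7 stand in it as well. C5 sits beside N6 and C2 beside C1, so the aryl ring ends up next to the nitrogen that keeps its hydrogen, and the methyl group next to the ring carbon that keeps its hydrogen.

The drawing stops there, and the energies have to come from the calculation. For all that comes now, the level is B3LYP-D3(BJ)/def2-SVP in the gas phase, the energies are given in electronic energy and a barrier is counted from the complex of the two partners, unless something else is named. Alongside that, the bond orders are of Wiberg's kind, in the IAO basis and the charges are IAO charges.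

Where on the path does the transition state lie? The transition state is reached at 19% of the stretch of the path in which the bonds change. The atoms to look at there are C1 with C2, and N6 with C5. The point at 19% of the stretch of the path in which the bonds change has an electronic energy at B3LYP-D3(BJ)/def2-SVP in the gas phase of 13.7 kcal/mol above the complex of the two partners, with 2.28 Å for C1-C2 (bond order 0.25), 2.50 Å for N6-C5 (0.16).

How high is the barrier for someone weighing up this step? The calculation comes to a barrier that comes to 13.7 kcal/mol above the complex of the two partners, in electronic energy at B3LYP-D3(BJ)/def2-SVP in the gas phase. Beside it stands a barrier that comes to 14.9 kcal/mol above the complex of the two partners, in electronic energy at ωB97M-V/def2-TZVP//B3LYP-D3(BJ)/def2-SVP in the gas phase.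

How far have the two forming bonds come at the transition state? At the transition state the two forming bonds stand, on average, at 16% of their change in bond order; under 40% counts as early and over 60% as late, so it is early; the per cent of the stretch measures something else, the place on the way. The path has a single stage.

Back to C1-C2 and N6-C5. The point at 100% of the stretch of the path in which the bonds change has an electronic energy at B3LYP-D3(BJ)/def2-SVP in the gas phase of 82.5 kcal/mol below the complex of the two partners, with 1.44 Å for C1-C2 (bond order 1.27), 1.45 Å for N6-C5 (1.15). From the point at 100% of that stretch the energy has 17.3 kcal/mol yet to fall to the minimum at the product end of the path. The step has a reaction energy that comes to -99.8 kcal/mol between the minima at the two ends of the path, in electronic energy at B3LYP-D3(BJ)/def2-SVP in the gas phase.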